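`N#Cc1ccc(/[CH:2]=[CH:5]\[CH2:7][N:6]=[N+:4]=[N-:1])cc1`

N1-C2 has to be made and N6-C7 has to be broken in `N#Cc1ccc(/[CH:2]=[CH:5]\[CH2:7][N:6]=[N+:4]=[N-:1])cc1>>N#Cc1ccc([C@H:2]([CH:5]=[CH2:7])[N:1]=[N+:4]=[N-:6])cc1`. The step drawn here, read from left to right, is a [3,3]-sigmatropic shift of an allylic azide (Winstein rearrangement).

The starting azide is a benzene ring with a cyano group on one carbon and an alkene chain on the carbon opposite it. C2 is the alkene carbon joined to the ring, and it carries one hydrogen. C5 is the other alkene carbon, also with one hydrogen, and it is bonded to the methylene carbon C7. The ring and C7 stand cis across the double bond between C2 and C5. C7 holds the azide through N6, and the azide runs N6, N4, N1, with the positive formal charge on N4 and the negative one on the end atom N1. In the product, C7-C5 rises to a double bond and C5-C2 drops to a single bond, and C7 is the methylene end of a vinyl group. C2 bears the ring, a hydrogen, that vinyl group and the azide through N1, and it is a stereocentre as drawn. The negative formal charge stands on N6, the free end of the azide.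

The barriers told here are electronic energies, all at B3LYP-D3(BJ)/def2-SVP; no structure was relaxed in a solvent model: each such model acts on the gas-phase geometries as they are; every barrier is taken from the reactant at its lowest located minimum. For this step a barrier of 26.9 kcal/mol in the gas phase stands beside one of 25.6 kcal/mol in a conductor-like polarizable continuum model of acetonitrile; the shift with the change of medium is -1.3 kcal/mol. Looking at all 140 counted steps of this class, the median of the shifts is -1.7 kcal/mol, and -2.6 kcal/mol to -0.7 kcal/mol is the span of eight in ten; this step is one of the counted; it lies within that span. If a further step of this class is in question, take 1.7 kcal/mol off its barrier in the gas phase to estimate the one in the conductor-like model of acetonitrile, the margin being 1.0 kcal/mol (so far does the span reach from its median); the margin tells how well the one medium's barrier can stand in for the other's, nothing on the continuum model's accuracy; the margin of this class is larger than half of its median shift (1.0 kcal/mol against 1.7 kcal/mol): in eight of ten counted steps the barrier shifts the same way, by -2.6 kcal/mol at one end and -0.7 kcal/mol at the other. Worked through for this step, 26.9 kcal/mol less 1.7 kcal/mol equals 25.2 kcal/mol; in the conductor-like model of acetonitrile the calculation finds 25.6 kcal/mol, so that 0.4 kcal/mol lies between the two, inside the margin; the barrier in the gas phase, left as it is, lies 1.3 kcal/mol from the value computed in the conductor-like model of acetonitrile.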